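`c12ccc[cH:1][c:9]1[c:7](-[c:4]1[c:2](cc(OC)c[c:8]1[O:5]C)[O:3]C)[n:6]c(N1CCNCC1)n2`

Beside the moving bond C4-C7 sit the groups under discussion in this quinazoline, which carries a piperazine ring, joined through one of its nitrogens to the carbon next to N6, and a trimethoxyphenyl ring, joined at C4 to C7: `c12ccc[cH:1][c:9]1[c:7](-[c:4]1[c:2](cc(OC)c[c:8]1[O:5]C)[O:3]C)[n:6]c(N1CCNCC1)n2`. Next to the axis, C2 bears a methoxy group, C8 bears a methoxy group, C9 belongs to a fused ring and N6 is bare. O3 is the oxygen on C2, O5 the oxygen on C8, and H1 the hydrogen on the ring carbon bonded to C9, while the third methoxy group sits on the ring carbon opposite C4. The step is a turn around the bond that joins two aromatic rings, through the plane. Going through the plane brings C2 past N6 and C8 past C9. The origin of both energies and geometries is the neural network potential OrbMol v2.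

The forecaster, given only the drawing and the motion, first noted that the flanks on the bicyclic side were very unequal, a bare nitrogen on one edge and a ring-fusion carbon with its peri hydrogen on the other. It placed the aryl ring almost at right angles to the quinazoline at the start, reasoning that O3 and O5 both met the bicycle as the twist shrank, O5 against H1 above all, while only weak conjugation pulled the other way. It allowed that donation from the electron-rich aryl ring into the poor pyrimidine ring took a little off the right angle, and it laid the methoxy methyls roughly in the aryl plane, pointing away from the axis. In the flat form it saw O3 meeting the lone pair of N6, which cost little in space but added electrostatic repulsion, and it took O5 pressed against H1 as the main cost. It looked for relief in splayed exocyclic bonds, bowed rings and a stretched axis bond, and it counted on little return from regained conjugation. With oxygen smaller than a methyl group and the nitrogen side open, it judged the barrier moderate, well below that of a locked biaryl. It treated both flat passages as equivalent, the aryl ring being symmetric.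

The calculation is best read first at the moving bond itself, then at the edges of the passage, and finally in energy. At the saddle point the twist about C4-C7 comes to 15°; it is about 70° before the turn and about 75° after the turn. The forecast of 78° for the twist at the start was about 8° too wide. At the transition state the torsion C2-C4-C7-C9 comes to 163°. Two contacts define the edges of the passage. Where C2 passes N6, O3···N6 closes to 2.47 Å at the saddle. On the edge where C8 faces C9, the closest contact at the saddle point is O5···H1 at 2.00 Å. The frame around the axis takes part through one bond and one angle. C4-C7 passes from 1.49 Å through 1.51 Å in the transition structure to 1.49 Å. The angle C2-C4-C7 passes from 121° through 120° at the saddle to 121°. Gas-phase electronic energy is meant, counted from the first minimum, if nothing else is said. The passage takes a climb of 25.6 kcal/mol in electronic energy to the saddle point and presents a barrier of 27.2 kcal/mol in free energy at 298 K, Grimme's treatment of low modes. The path started from a single initial conformer. On the barrier in electronic energy the forecaster said 15.0 kcal/mol, which is 10.6 kcal/mol too low. The potential mimics ωB97M-V in def2-TZVPD. The ends of the path complete the account. End minus start comes to 0.1 kcal/mol in electronic energy, and the two count as level. In free energy at 298 K, end minus start is 0.3 kcal/mol. A turn in the opposite sense is equivalent in the drawing, as one ring is symmetric about the axis, and was not computed.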